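Take the reactant `C[Si](C)(C)C[C@H:5]1[CH:4]=[CH:3][CH2:1][N:2]=[N:6]1` and look at what sits on the reacting atoms. You have a six-membered ring with a nitrogen-nitrogen double bond, N2-N6. C5, joined to N6, carries a hydrogen and a trimethylsilylmethyl group. C1, joined to N2, is a plain methylene. Between these two carbons lies the carbon-carbon double bond C4-C3.

What has to happen to these atoms? C5-N6 breaks and C1-N2 breaks. C5-C4 rises to a double bond, C3-C1 rises to a double bond, and C4-C3 drops to a single bond. N2-N6 ends as the triple bond of a nitrogen molecule, and the carbon chain ends as the diene `C=C/C=C\C[Si](C)(C)C`.

Where does the geometry of this step come from? The saddle point and the minima on both sides were optimised at B3LYP-D3(BJ)/def2-SVP in the gas phase. Every other level you meet here is a single point on those same structures. Barriers are counted from the reactant at its lowest located minimum; unless something else is named they are given in electronic energy, in the gas phase, at B3LYP-D3(BJ)/def2-SVP.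

That leaves three open questions for you. How high is the barrier? Which way does each of the other levels shift it, and by how much? What happens to the reaction energy?

Start with the shifts, one level at a time. For the first of the other levels, set against B3LYP-D3(BJ)/def2-SVP, B3LYP/6-31G(d)//B3LYP-D3(BJ)/def2-SVP lowers the barrier, counted from the reactant at its lowest located minimum, by 1.7 kcal/mol, both in electronic energy in the gas phase. Turn to the next level: set against B3LYP-D3(BJ)/def2-SVP, PBE0-D3(BJ)/def2-SVP//B3LYP-D3(BJ)/def2-SVP raises the barrier, counted from the reactant at its lowest located minimum, by 3.9 kcal/mol, both in electronic energy in the gas phase. And for the last of the three, set against B3LYP-D3(BJ)/def2-SVP, ωB97X-D/def2-SVP//B3LYP-D3(BJ)/def2-SVP raises the barrier, counted from the reactant at its lowest located minimum, by 5.8 kcal/mol, both in electronic energy in the gas phase.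

Now you can ask for the barriers themselves. How high are they for this saddle point? In the calculation, the barrier in electronic energy above the reactant at its lowest located minimum in the gas phase, always with the saddle point and the minima on both sides as optimised at B3LYP-D3(BJ)/def2-SVP, comes to 12.5 kcal/mol at B3LYP-D3(BJ)/def2-SVP, 10.8 kcal/mol at B3LYP/6-31G(d), 16.4 kcal/mol at PBE0-D3(BJ)/def2-SVP and 18.3 kcal/mol at ωB97X-D/def2-SVP.

Now the reaction energies, with the reactant on one side and the diene and the nitrogen molecule on the other. Where does the step end up? The geometry's own level gives a reaction energy of -33.2 kcal/mol in electronic energy between the separate, relaxed molecules of the two sides at B3LYP-D3(BJ)/def2-SVP in the gas phase. The next level brings a reaction energy of -37.3 kcal/mol in electronic energy between the separate, relaxed molecules of the two sides at B3LYP/6-31G(d)//B3LYP-D3(BJ)/def2-SVP in the gas phase. Then comes a reaction energy of -25.6 kcal/mol in electronic energy between the separate, relaxed molecules of the two sides at PBE0-D3(BJ)/def2-SVP//B3LYP-D3(BJ)/def2-SVP in the gas phase. The last of the levels gives a reaction energy of -30.6 kcal/mol in electronic energy between the separate, relaxed molecules of the two sides at ωB97X-D/def2-SVP//B3LYP-D3(BJ)/def2-SVP in the gas phase. Outside that comparison, ωB97M-V/def2-TZVP, which benchmarks usually find more accurate, gives this step a barrier of 16.0 kcal/mol and a reaction energy of -37.7 kcal/mol on the same geometries.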